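Both paths start from the same two molecules, the alkyne `FC(F)(F)C[C:1]#[CH:6]` and the sulfur compound `C[S:2][OH:9]`. In the alkyne, C1 carries a methylene group bearing the trifluoromethyl group, and C6 carries a hydrogen at the end of the triple bond. In the partner, S2 carries a methyl group and O9, and O9 carries H9. Each path breaks O9-H9, passes H9 to one alkyne carbon and joins S2 to the other, all in the same step. Two bonds form and one breaks, O9 stays on sulfur as S2-O9 goes from a single to a double bond, and the triple bond ends as a double bond.

The fork lies in which alkyne carbon takes which atom. On the path named sulfur at more substituted carbon, drawn as `FC(F)(F)C[C:1]#[CH:6].C[S:2][OH:9]>>C[S@:2]([C:1](CC(F)(F)F)=[CH2:6])=[O:9]`, C1-S2 forms and C6-H9 forms, and the product is `C=C(CC(F)(F)F)[S@@](C)=O`. On the path named sulfur at less substituted carbon, drawn as `FC(F)(F)C[C:1]#[CH:6].C[S:2][OH:9]>>C[S@:2](/[CH:6]=[CH:1]/CC(F)(F)F)=[O:9]`, C6-S2 forms and C1-H9 forms, and the product is `C[S@@](=O)/C=C/CC(F)(F)F`.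

Three questions are open. Where on its path does each transition state stand? How high is each barrier, and does the gap name a winner? What differs between the two transition states?

Take the place on the path. By bond order is meant the Wiberg bond order in the IAO basis, by charge the IAO charge, at B3LYP-D3(BJ)/def2-SVP. As for the two saddle points, the transition state is early in both paths.

Now the barriers. The level is ωB97M-V/def2-TZVP//B3LYP-D3(BJ)/def2-SVP in the gas phase, the energies are given in electronic energy and a barrier is counted from the separated molecules, unless something else is named. Side by side, the barrier in electronic energy above the separated molecules at ωB97M-V/def2-TZVP//B3LYP-D3(BJ)/def2-SVP in the gas phase on the sulfur at less substituted carbon path, 13.2 kcal/mol, and that on the sulfur at more substituted carbon path, 12.9 kcal/mol, are about the same. Put as a single gap, the barrier in electronic energy above the separated molecules at ωB97M-V/def2-TZVP//B3LYP-D3(BJ)/def2-SVP in the gas phase of the sulfur at more substituted carbon path and that of the sulfur at less substituted carbon path lie 0.3 kcal/mol apart, which counts as about the same. On the question of a winner, the sulfur at more substituted carbon path and the sulfur at less substituted carbon path lie too close to name a winner. For the two products, the reaction energy in electronic energy between the separate, relaxed molecules of the two sides at ωB97M-V/def2-TZVP//B3LYP-D3(BJ)/def2-SVP in the gas phase on the sulfur at less substituted carbon path, -31.6 kcal/mol, and that on the sulfur at more substituted carbon path, -31.4 kcal/mol, are about the same.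

What do the two transition states have in common? On the shared side, the two paths are about the same in the mean share of their change in bond order that the three forming and breaking bonds have made, the charge on S2, the charge on O9 and the charge on H9, all at the transition state.

How evenly have the changing bonds moved on each path? The synchronicity at the transition state of the sulfur at more substituted carbon path, 0.92, is larger than that at the transition state of the sulfur at less substituted carbon path, 0.85.

How do the bonds stand within each path? Follow H9 between O9 and C6, and O9-H9 and C6-H9 are about equally far along at the transition state of the sulfur at more substituted carbon path. On the other path H9 moves between O9 and C1, and O9-H9 and C1-H9 are about equally far along at the transition state of the sulfur at less substituted carbon path. The new sulfur bond of that path has its own place, for at the transition state of the sulfur at less substituted carbon path, C6-S2 is further along than C1-H9, and C6-S2 is further along than O9-H9 at the transition state of the sulfur at less substituted carbon path.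

What charge do the two alkyne carbons carry, given that they swap their partners between the paths? One path shows -0.34 e on C6 at the transition state of the sulfur at more substituted carbon path and -0.04 e on C1. The other shows -0.19 e on C1 at the transition state of the sulfur at less substituted carbon path and -0.21 e on C6.

One further pair of barriers remains, and the barrier in electronic energy above the separated molecules at B3LYP-D3(BJ)/def2-SVP in the gas phase on the sulfur at less substituted carbon path, 7.8 kcal/mol, and that on the sulfur at more substituted carbon path, 7.2 kcal/mol, are about the same.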